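A first look at the drawing: `COC(=O)OC[C:9](C)=[O+:3][BH3-:8]>>COC(=O)OC[C@H:9](C)[O:3][BH2:8]`. The forecaster thought at once of the borane already coordinated to O3. It reasoned that this contact should leave C9 strongly polarized and open to attack by the hydrogen on boron. The step drawn here, read from left to right, is a hydride shift from boron to carbon in the Lewis adduct of a borane and a carbonyl compound.

What can be read off the structures before anything is estimated? On the left, B8 carries H8 and is bound to O3, and O3 is doubly bound to C9. C9 bears a methyl group and a methylene group that leads on to the carbonate. On the right, C9 carries the former H8 and has become a stereocentre. H8-C9 forms, B8-H8 breaks, and C9-O3 drops to a single bond.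

Three things then have to be known: the height of the barrier, the two distances around the moving hydrogen, and the position of the transition state along the path. The forecaster judged that the two groups on C9 would roughly cancel. It reasoned that coordination to O3 should be the main activation. It expected a barrier of the order found for comparable hydride transfers in adducts, with the geometry of the shift as the main cost. The forecaster reasoned that the strong boron-oxygen bond should make the step strongly downhill. It concluded that the transition state should be early, with the hydrogen already positioned close to C9. It expected B8-H8 to be somewhat stretched there, and it expected H8-C9 to be still long.

How high is the climb, then? The level is PBE0-D3(BJ)/def2-TZVP//B3LYP-D3(BJ)/def2-SVP in the gas phase and the energies are given in electronic energy, unless something else is named; a barrier is counted from the minimum at the reactant end of the path. The step as a whole comes with a -35.0 kcal/mol reaction energy in electronic energy between the minima at the two ends of the path at PBE0-D3(BJ)/def2-TZVP//B3LYP-D3(BJ)/def2-SVP in the gas phase. On the way there, the calculation gives a barrier of 12.4 kcal/mol in electronic energy above the minimum at the reactant end of the path at PBE0-D3(BJ)/def2-TZVP//B3LYP-D3(BJ)/def2-SVP in the gas phase. The blind forecast of 11.0 kcal/mol for the barrier in electronic energy above the minimum at the reactant end of the path at PBE0-D3(BJ)/def2-TZVP//B3LYP-D3(BJ)/def2-SVP in the gas phase came out 1.4 kcal/mol too low, which counts as a hit.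

Where does the hydrogen stand at the top of that climb? Begin at boron, with B8-H8 at 1.22 Å at the reactant end of the path. Next comes B8-H8 at 1.23 Å at the transition state. The forecast of 1.30 Å for B8-H8 came out 0.07 Å too long, which counts as a hit.

The carbon side needs its end point as well, and the optimised structure has H8-C9 at 1.10 Å at the product end of the path. Between the two ends stands H8-C9 at 2.12 Å at the transition state. The forecast of 1.50 Å for H8-C9 came out 0.62 Å too short.

Distances alone cannot say how much bonding has moved, so a further measure is needed. The bond orders are of Wiberg's kind, in the IAO basis and the charges are IAO charges, at B3LYP-D3(BJ)/def2-SVP. What does the moving hydrogen carry? The charges are a charge of -0.04 e on H8 at the reactant end of the path and a charge of -0.03 e on H8 at the transition state. Boron, for its part, has a charge of -0.27 e on B8 at the reactant end of the path and a charge of -0.20 e on B8 at the transition state.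

Now the bonds around the hydrogen: the saddle region has H8-C9 with a bond order of 0.04 and B8-H8 with a bond order of 0.90. Around O3 stand C9-O3 with a bond order of 1.50 and B8-O3 with a bond order of 0.50. How far have the two drawn bonds come? H8-C9 has covered 3% of the way to its product bond order, and B8-H8 has covered 7% of the way to its product bond order. The two forming and breaking bonds have made 5% of their change in bond order on average. At the transition state, B8-H8 and H8-C9 are about equally far along. Along the path the bonds change in one stage. The remaining question is the position along the path: the blind forecast that the transition state would be early holds: the transition state is early.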